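I start where the forecaster started. The forecaster saw the structures, the bonds that change, the level, the medium and the question. It saw no number from the calculation. I write the step down and read it as drawn: `CC[S@@:1](=O)[O:4][CH2:6][CH:9]=[CH2:8]>>CC[S@:1](=O)([CH2:8][CH:9]=[CH2:6])=[O:4]`. The step drawn here, read from left to right, is a [2,3] rearrangement of an allyl sulfinate to an allyl sulfone.

I take the left side. S1 carries the ethyl group, a doubly bonded oxygen and O4. O4 is joined to C6. C6 is joined to C9, and C9 is double bonded to C8. Now the right side. S1 still carries the ethyl group and that doubly bonded oxygen. O4 is now double bonded to S1. C8 is now joined to S1, and the double bond lies between C9 and C6. I commit to the bookkeeping. C8-S1 forms. C6-O4 breaks. C8-C9 drops to a single bond. C9-C6 rises to a double bond. O4-S1 rises to a double bond. At the transition state the reacting atoms form a ring of five atoms: S1, O4, C6, C9 and C8.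

Now, what did the forecaster make of this? The forecaster reasoned that the step should go on gentle heating. The forecaster inferred its barrier from that heating. The forecaster expected C6-O4 to be clearly stretched at the transition state. The forecaster expected C8-S1 to stay quite extended there, because that bond would be long in the product and would join a large, soft sulfur to carbon. The forecaster reasoned that both partial bonds would stand at a like stage of development. It judged the transition state central in geometry on that count.

That ends the forecast. I turn to the calculation, one question at a time.

I begin with the breaking bond. The calculation has a C6-O4 distance of 1.43 Å at the reactant end of the path. The path then reaches a C6-O4 distance of 2.06 Å at the transition state. The forecast of 1.98 Å for C6-O4 was 0.08 Å too short, which counts as a hit.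

The forming bond comes next. The finished bond stands at a C8-S1 distance of 1.84 Å at the product end of the path. The partial bond in between stands at a C8-S1 distance of 2.53 Å at the transition state. The forecast of 2.45 Å for C8-S1 was 0.08 Å too short, which counts as a hit.

Lengths are one measure. How far has each bond come? For that I need bond orders. Charges are IAO charges and bond orders are Wiberg bond orders in the IAO basis, at B3LYP-D3(BJ)/def2-SVP. The two partial bonds carry a C8-S1 bond order of 0.23 at the transition state and a C6-O4 bond order of 0.36. Beside them stand a C9-C6 bond order of 1.43, an O4-S1 bond order of 1.01 and a C8-C9 bond order of 1.51. Now I put each partial bond on its own scale. C8-S1 has made 31% of its change in bond order. C6-O4 has made 62% of its change in bond order. By this measure the two bonds are less alike in stage than the forecaster expected, with C6-O4 ahead. On average the two forming and breaking bonds stand at 46% of their change in bond order. As for the position of the saddle point, the blind forecast that the transition state would be central holds: the transition state is central. I also want the sequence. Along the path C8-S1 lags behind C6-O4.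

I look at the charges on the atoms of the sulfur-oxygen link. Oxygen O4 starts with -0.57 e on O4 at the reactant end of the path and stands at -0.75 e on O4 at the transition state at the top of the path. Sulfur S1 starts with 1.22 e on S1 at the reactant end of the path and stands at 1.42 e on S1 at the transition state at that same point.

The energy is the last question. The level is ωB97M-V/def2-TZVP//B3LYP-D3(BJ)/def2-SVP in the gas phase and the energies are given in electronic energy, unless something else is named; a barrier is counted from the minimum at the reactant end of the path. I take the two ends of the path before its top. The overall step comes out with a -10.1 kcal/mol reaction energy in electronic energy between the minima at the two ends of the path at ωB97M-V/def2-TZVP//B3LYP-D3(BJ)/def2-SVP in the gas phase. Now the height of the top, across the functionals. Keeping the structures of the saddle point and of the minima on both sides as B3LYP-D3(BJ)/def2-SVP gave them, the barrier in electronic energy above the minimum at the reactant end of the path in the gas phase is 34.3 kcal/mol at B3LYP-D3(BJ)/def2-SVP, 34.6 kcal/mol at B3LYP/6-31G(d), 36.9 kcal/mol at M06-2X/def2-TZVP, 34.6 kcal/mol at ωB97X-D/def2-TZVP and 35.8 kcal/mol at ωB97M-V/def2-TZVP. The blind forecast of 27.0 kcal/mol for the barrier in electronic energy above the minimum at the reactant end of the path at ωB97M-V/def2-TZVP//B3LYP-D3(BJ)/def2-SVP in the gas phase was 8.8 kcal/mol too low.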